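Every path here starts from the same two bottles: the diene `c1ccc(S/[CH:5]=[CH:7]/[CH:3]=[CH2:1])cc1` and the aldehyde `FC[CH:6]=[O:9]`. What differs is which end of the diene meets which end of the carbonyl group, and whether the transition state is endo or exo. C5 carries the sulfur and C1 is the bare methylene end of the diene. C6 is the carbonyl carbon, which carries the fluoromethyl group, and O9 is its oxygen.

On the ortho paths, C5-C6 and C1-O9 form: `c1ccc(S/[CH:5]=[CH:7]/[CH:3]=[CH2:1])cc1.FC[CH:6]=[O:9]>>FC[C@H:6]1[C@@H:5](Sc2ccccc2)[CH:7]=[CH:3][CH2:1][O:9]1`. The endo ortho path leads to `FC[C@@H:6]1[O:9][CH2:1][CH:3]=[CH:7][C@@H:5]1Sc1ccccc1`, the exo ortho path to `FC[C@@H:6]1[O:9][CH2:1][CH:3]=[CH:7][C@H:5]1Sc1ccccc1`. On the meta paths the pairing is swapped, and C1-C6 and C5-O9 form: `c1ccc(S/[CH:5]=[CH:7]/[CH:3]=[CH2:1])cc1.FC[CH:6]=[O:9]>>FC[C@H:6]1[CH2:1][CH:3]=[CH:7][C@@H:5](Sc2ccccc2)[O:9]1`. The endo meta path leads to `FC[C@H:6]1[CH2:1][CH:3]=[CH:7][C@@H:5](Sc2ccccc2)[O:9]1`, the exo meta path to `FC[C@@H:6]1[CH2:1][CH:3]=[CH:7][C@@H:5](Sc2ccccc2)[O:9]1`. Each product is a six-membered ring holding one oxygen, and in the meta products C5 is bonded to both sulfur and O9. Within a pairing, the endo and exo products share their connectivity and differ in the relative configuration of C5 and C6. On every path C7-C3 rises to a double bond, while C5-C7, C3-C1 and C6-O9 each drop to a single bond. At each of the four transition states the reacting atoms form a ring of six atoms.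

A chemist planning this reaction has three questions. How far has each new bond come at its transition state? How high is each barrier? Does the choice between endo and exo count for as much as the choice of pairing?

For the bonds, by bond order is meant the Wiberg bond order in the IAO basis, by charge the IAO charge, at B3LYP-D3(BJ)/def2-SVP. Take the endo ortho path: C5-C6 has made 46% of its change in bond order at the transition state of the endo ortho path, and C1-O9 has made 43% of its change in bond order. The transition state of the endo ortho path is central. The exo form of this pairing looks like this: C5-C6 has made 43% of its change in bond order at the transition state of the exo ortho path, and C1-O9 has made 42% of its change in bond order. C5-C6 and C1-O9 are about equally far along at the transition state of the exo ortho path, and the transition state of the exo ortho path is central.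

Now swap the pairing and take the endo form: C1-C6 has made 52% of its change in bond order at the transition state of the endo meta path, and C5-O9 has made 22% of its change in bond order. At the transition state of the endo meta path, C1-C6 is further along than C5-O9, and the transition state of the endo meta path is early. The exo form of the swapped pairing remains: C1-C6 has made 52% of its change in bond order at the transition state of the exo meta path, and C5-O9 has made 21% of its change in bond order. At the transition state of the exo meta path, C1-C6 is further along than C5-O9, and the transition state of the exo meta path is early.

Now to the heights. The level is ωB97M-V/def2-TZVP//B3LYP-D3(BJ)/def2-SVP in the gas phase, the energies are given in electronic energy and a barrier is counted from the separated molecules, unless something else is named. The four paths stand, in rising order of the barrier in electronic energy above the separated molecules at ωB97M-V/def2-TZVP//B3LYP-D3(BJ)/def2-SVP in the gas phase: the endo meta path, 17.6 kcal/mol; the exo meta path, 19.0 kcal/mol; the exo ortho path, 24.9 kcal/mol, and the endo ortho path, 25.9 kcal/mol, about the same.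

Within the meta pairing, the two forms part: the barrier in electronic energy above the separated molecules at ωB97M-V/def2-TZVP//B3LYP-D3(BJ)/def2-SVP in the gas phase of the endo meta path lies 1.4 kcal/mol below that of the exo meta path. The endo meta path is favoured over the exo meta path, of the paths computed. Now compare across the pairings: the barrier in electronic energy above the separated molecules at ωB97M-V/def2-TZVP//B3LYP-D3(BJ)/def2-SVP in the gas phase of the exo ortho path lies 7.3 kcal/mol above that of the endo meta path. Likewise, the barrier in electronic energy above the separated molecules at ωB97M-V/def2-TZVP//B3LYP-D3(BJ)/def2-SVP in the gas phase of the endo ortho path lies 8.3 kcal/mol above that of the endo meta path.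

What else tells these transition states apart? One place to look is O9, which ends up in the ring on all four paths, bonded to C1 in the ortho products and to C5 in the meta products. For the ortho pairing the optimised structures carry -0.43 e on O9 at the transition state of the endo ortho path and -0.41 e on O9 at the transition state of the exo ortho path. For the meta pairing they carry -0.52 e on O9 at the transition state of the endo meta path and -0.52 e on O9 at the transition state of the exo meta path. Does the charge on O9 go along with the barrier?

Among the four paths, in every pair that differs in both, the lower barrier in electronic energy above the separated molecules at ωB97M-V/def2-TZVP//B3LYP-D3(BJ)/def2-SVP in the gas phase goes with the more negative charge on O9 at the transition state; in one further pair the barrier differs though that charge does not.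

Now the reaction energies. The four products come out, in rising order of the reaction energy in electronic energy between the separate, relaxed molecules of the two sides at ωB97M-V/def2-TZVP//B3LYP-D3(BJ)/def2-SVP in the gas phase: the exo meta path, -31.4 kcal/mol; the endo meta path, -28.4 kcal/mol; the endo ortho path, -26.7 kcal/mol, and the exo ortho path, -26.7 kcal/mol, about the same. Does the reaction energy go along with the barrier here?

Among the four paths, in four of the five pairs that differ in both, the lower barrier in electronic energy above the separated molecules at ωB97M-V/def2-TZVP//B3LYP-D3(BJ)/def2-SVP in the gas phase goes with the lower reaction energy between the separate, relaxed molecules of the two sides, in the other one with the higher.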